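`CC(C)/[CH:8]=[S+:3]/[O-:7].Fc1c(F)c(F)c([CH:4]=[CH2:1])c(F)c1F`

One group differs between the two structures, and it stands on C4. In one alkene, `[CH2:1]=[CH:4]c1c(F)c(F)c(F)c(F)c1F`, C4 carries the pentafluorophenyl group. In the other, `[CH2:1]=[CH:4]C(=O)N(C)C`, C4 carries the dimethylcarbamoyl group. Everything else stays: the other molecule in both reactions is `CC(C)/C=[S+]/[O-]`.

I write out the pentafluorophenyl reaction: `CC(C)/[CH:8]=[S+:3]/[O-:7].Fc1c(F)c(F)c([CH:4]=[CH2:1])c(F)c1F>>CC(C)[C@H:8]1[S:3][O:7][C@H:4](c2c(F)c(F)c(F)c(F)c2F)[CH2:1]1`. The dimethylcarbamoyl reaction carries the same labels. I read the bonds off the drawing. C8-C1 forms. O7-C4 forms. C1-C4 drops to a single bond, and C8-S3 drops to a single bond. The product holds a ring of five atoms: C8, S3, O7, C4 and C1. Good. The changed group sits right on an atom that gains a bond.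

That leaves me with questions. Does the swap at C4 touch the barrier, and in which direction? Does O7-C4 come along differently from one member to the other? Does the charge on C4 differ? Where does each step end?

I need energies now. Unless something else is named, an energy here is an electronic energy at ωB97M-V/def2-TZVP on geometries from B3LYP-D3(BJ)/def2-SVP in the gas phase, and a barrier is counted from the separated molecules. I take the barrier next, and going from the dimethylcarbamoyl member to the pentafluorophenyl member raises the barrier in electronic energy above the separated molecules at ωB97M-V/def2-TZVP//B3LYP-D3(BJ)/def2-SVP in the gas phase by 3.3 kcal/mol, from 13.4 kcal/mol to 16.7 kcal/mol.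

So I open up each transition state. By bond order is meant the Wiberg bond order in the IAO basis, by charge the IAO charge, at B3LYP-D3(BJ)/def2-SVP. The reacting atoms form a ring of five atoms in each, and each is exo. Where does each one stand on the path? The transition state is early in both members.

Now the bonds, one at a time. The group stands on C4, and O7-C4 is the bond that ends there. I set it beside C8-C1. Which of the two new bonds has come further with the dimethylcarbamoyl group in place? C8-C1 is further along than O7-C4 at the transition state of the dimethylcarbamoyl member. And with the pentafluorophenyl group on C4? At the transition state of the pentafluorophenyl member, C8-C1 is further along than O7-C4. I put the two members side by side, bond by bond and atom by atom. The two members are about the same in the share of its change in bond order that C8-C1 has made, the share of its change in bond order that O7-C4 has made, the charge on C8, the charge on O7 and the charge on C1, all at the transition state.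

I still owe an answer on C4 itself, the atom that carries the group. The charge on C4 at the transition state of the pentafluorophenyl member, -0.09 e, is more positive than that at the transition state of the dimethylcarbamoyl member, -0.12 e.

Then the far end of the step, with the new ring closed. The reaction energy in electronic energy between the separate, relaxed molecules of the two sides at ωB97M-V/def2-TZVP//B3LYP-D3(BJ)/def2-SVP in the gas phase for the pentafluorophenyl member, -34.3 kcal/mol, is higher than that for the dimethylcarbamoyl member, -38.2 kcal/mol.

One question remains: what does the geometry's own level give for these two barriers? The barrier in electronic energy above the separated molecules at B3LYP-D3(BJ)/def2-SVP in the gas phase for the dimethylcarbamoyl member, 1.2 kcal/mol, is lower than that for the pentafluorophenyl member, 4.6 kcal/mol.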